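Which groups sit on or next to the reacting atoms in `C[c:4]1[cH:6][cH:2]c(=O)o[cH:7]1.C[C:9]#[C:3]Br>>C[C:4]1=[CH:6][C@@H:2]2C(=O)O[C@H:7]1[C:9](C)=[C:3]2Br`?

The step drawn here, read from left to right, is a Diels-Alder reaction of a 2-pyrone with an alkyne.

What does the pyrone bring? In `C[c:4]1[cH:6][cH:2]c(=O)o[cH:7]1` the ring holds five carbons and one oxygen, and the ring oxygen is bonded to the carbonyl carbon. C2 stands next to that carbonyl carbon and bears a hydrogen. C7 stands next to the ring oxygen and bears a hydrogen as well. Between these two atoms lie C6, with a hydrogen, and C4, with a methyl group, and C4 is bonded to C7.

What does the alkyne bring? In `C[C:9]#[C:3]Br` a triple bond joins two carbons, each with one substituent. C3 bears the bromine and C9 bears a methyl group.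

Which atoms are joined? C2-C3 forms and C7-C9 forms. The bromine-bearing carbon thus meets the carbon next to the carbonyl group, and the methyl-bearing alkyne carbon meets the carbon next to the ring oxygen. Two bonds form, and none breaks.

What becomes of the bonds already present? With the pyrone drawn in alternating bonds, the double bonds lie at C2-C6 and C4-C7. C2-C6 drops to a single bond, and C4-C7 drops to a single bond. C6-C4 rises to a double bond. C3-C9 drops to a double bond.

What is new in `C[C:4]1=[CH:6][C@@H:2]2C(=O)O[C@H:7]1[C:9](C)=[C:3]2Br`? C2 and C7 are now bridgehead stereocentres, each bearing a hydrogen, and three bridges of two atoms link them: C6 with C4, C3 with C9, and the carbonyl carbon with the ring oxygen. C3 keeps its bromine, while C4 and C9 keep their methyl groups.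

Both barriers count from the separated molecules, at B3LYP-D3(BJ)/def2-SVP, with geometries and harmonic frequencies of that level, as ideal gases at 298.15 K and 1 atm each; in this class two molecules meet at the saddle point.

The Gibbs free energy of activation is the electronic barrier plus the changes in zero-point energy and thermal enthalpy, plus the entropy term, which is minus the temperature times the change in entropy.

A correction of +12.2 kcal/mol leads from 20.1 kcal/mol in electronic energy to 32.3 kcal/mol in free energy.

Two molecules become one unit at the saddle point, so free motion turns into vibration: the entropy term alone comes to +11.9 kcal/mol.

157 reactions of the class are counted: their median correction is +13.5 kcal/mol, and four of five run from +12.4 kcal/mol to +14.8 kcal/mol; here it lies under that range.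

Adding 13.5 kcal/mol to the electronic barrier of each of these reactions gave the one in free energy to within 1.3 kcal/mol in at least four cases in five: the margin to keep.

For this reaction the sum is 33.6 kcal/mol, the computed barrier 32.3 kcal/mol: a gap of 1.3 kcal/mol, inside the margin; the margin is the longer of that range's two sides from the median, so a reaction beyond the end nearer the median can still lie inside it.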